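B: In `C[C:7]([CH3:4])=[CH:8][C-:5](C)[N+:10]#[C:6]C(F)(F)F>>C[C:7](=[CH2:4])/[CH:8]=[C:5](C)\[N:10]=[CH:6]\C(F)(F)F`, where does H4 stand at the saddle point between C4 and C6, and how high is the climb?

A: The step drawn here, read from left to right, is a [1,6] shift of hydrogen from a methyl group, cis to the dipole on the far carbon of the vinyl group, to the nitrile carbon of a C-vinyl nitrile ylide, giving a 2-azatriene. Now read the drawing. H4 sits on the methyl carbon C4, attached to C7. C7 carries a second methyl group and is double-bonded to C8. C8 is joined to C5, which bears a methyl group and is drawn with the negative charge. C5 is joined to N10, drawn with the positive charge, and N10 is triple-bonded to C6, which bears the trifluoromethyl group.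

B: Which bonds have to change?

A: H4-C6 forms and H4-C4 breaks. In the same step, C4-C7 rises to a double bond, C8-C5 rises to a double bond, C7-C8 drops to a single bond, and N10-C6 drops from a triple to a double bond. The chain from C4 to C6 runs through C7, C8, C5 and N10.

B: What does the calculation find for the two bonds to the moving hydrogen?

A: The optimised transition state has a single imaginary frequency of 1106i cm-1, with 1.41 Å for H4-C6 and 1.31 Å for H4-C4 at the transition state. The two end structures have H4-C4 at 1.10 Å at the reactant end of the path and H4-C6 at 1.10 Å at the product end of the path.

B: Is one of those two bonds further on than the other?

A: Here, bond orders are Wiberg bond orders in the IAO basis and charges are IAO charges, at B3LYP-D3(BJ)/def2-SVP. H4-C6 has made 44% of its change in bond order at the transition state, and H4-C4 has made 45% of its change in bond order. H4-C4 and H4-C6 are about equally far along at the transition state.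

B: Where does that put the transition state, and does the path pause anywhere?

A: The transition state is central, and the path runs in one stage.

B: What about the rest of the chain at that point?

A: The transition state has C4-C7 with a bond order of 1.24 at the transition state and C7-C8 with a bond order of 1.53. It also has C8-C5 with a bond order of 1.26 and C5-N10 with a bond order of 1.43.

B: The trifluoromethyl group stands on C6, the atom that takes H4. What charges do H4 and C6 carry?

A: H4 has a charge of 0.15 e on H4 at the reactant end of the path and a charge of 0.14 e on H4 at the transition state. C6 has a charge of -0.14 e on C6 at the reactant end of the path and a charge of -0.07 e on C6 at the transition state.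

B: That leaves the climb. How high is it?

A: For this, what follows is electronic energy at ωB97M-V/def2-TZVP on geometries from B3LYP-D3(BJ)/def2-SVP in the gas phase, with each barrier counted from the minimum at the reactant end of the path, wherever nothing else is named. The step has a barrier that comes to 16.7 kcal/mol in electronic energy above the minimum at the reactant end of the path at ωB97M-V/def2-TZVP//B3LYP-D3(BJ)/def2-SVP in the gas phase.

B: And where does it end?

A: The step ends with a -21.4 kcal/mol reaction energy in electronic energy between the minima at the two ends of the path at ωB97M-V/def2-TZVP//B3LYP-D3(BJ)/def2-SVP in the gas phase.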